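`[CH:3]#[CH:5].CC(C)O[BH:9]OC(C)C>>CC(C)O[B:9](OC(C)C)[CH:3]=[CH2:5]`

`[CH:3]#[CH:5].C1CC1O[BH:9]OC1CC1>>C1CC1O[B:9](OC1CC1)[CH:3]=[CH2:5]`

As drawn, from left to right, either reaction is a hydroboration of an alkyne by a free monomeric borane, boron and hydrogen adding to one side over four centres.

Ethyne is the same partner in both reactions: two carbons, C3 and C5, joined by a triple bond, each carrying one hydrogen. The boron partner also shares one core: B9 carries H9 and two oxygen atoms, and each oxygen carries one alkyl group. The bond changes are identical for the two members. C3-B9 forms, C5-H9 forms, and B9-H9 breaks. C3-C5, a triple bond on the left of the arrow, stands as a double bond on the right. The one group that differs is that alkyl group, present twice in each borane. In the isopropyl member, the carbon bonded to oxygen bears two methyl groups and one hydrogen. In the cyclopropyl member, the carbon bonded to oxygen belongs to a three-membered ring. In both members the group is bonded to oxygen and that oxygen to B9, so the group stands one atom away from the reacting boron, and neither oxygen gains or loses a bond. The products are two vinyl boron compounds, in which boron carries a vinyl group and the two alkoxy groups of its borane.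

At 1.0 kcal/mol or less a gap counts as too close to call; the barriers are given in electronic energy, in the gas phase; no structure is optimised anew for either level: the geometries are those of B3LYP-D3(BJ)/def2-SVP; a barrier means, for both members, the height above the separated molecules.

The isopropyl member comes to a barrier of 35.9 kcal/mol at M06-2X/def2-TZVP, the cyclopropyl member to one of 31.9 kcal/mol; between the two lies a gap of 4.0 kcal/mol, the cyclopropyl member being the lower.

At ωB97M-V/def2-TZVP the calculation gives 35.6 kcal/mol for the isopropyl member and 31.6 kcal/mol for the cyclopropyl member; between the two lies a gap of 4.0 kcal/mol, the cyclopropyl member being the lower.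

Going from M06-2X/def2-TZVP to ωB97M-V/def2-TZVP, the barrier of the isopropyl member moves by -0.3 kcal/mol, that of the cyclopropyl member by -0.3 kcal/mol; the gap, the cyclopropyl member's barrier less the isopropyl member's, stays at -4.0 kcal/mol: unchanged to the tenth.

Over 44 counted pairs, made of 38 reactions of this class, a single barrier moves by a median of 0.3 kcal/mol, the gap of a pair by a median of 0.2 kcal/mol, signs left aside; eight of ten gaps stay within 0.4 kcal/mol; 26 of the pairs have a gap that is called at M06-2X/def2-TZVP: at ωB97M-V/def2-TZVP the order is kept in 23 of these, turned round in none and too close to call in 3; this pair is one of those counted.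

With a further pair of the class in view, what the gap is at M06-2X/def2-TZVP serves as the estimate at ωB97M-V/def2-TZVP, and eight of ten stay within 0.4 kcal/mol of that; the barriers themselves move somewhat further: 0.3 kcal/mol in the median against 0.2 kcal/mol, less than twice as far; how true either level is lies outside these numbers.

This pair's gap moves by 0.0 kcal/mol, within the allowance of 0.4 kcal/mol; the cyclopropyl member has the lower barrier at M06-2X/def2-TZVP and at ωB97M-V/def2-TZVP alike: the order holds.

How often such an estimate holds was counted on some computed cases of the class; for further cases it may hold less often.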